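A: Start with what is drawn. The reactant `C/[C:9](=[N:3]\O)[CH2:1][C:7](=O)O` has an oxime: C9 is doubly bonded to N3, and N3 bears a hydroxyl group. C9 also carries a methyl group and the methylene carbon C1. On C1 sits C7, the carbon of a carboxylic acid group.

B: And the product?

A: The product is `C[C:9]([N:3](O)[C:7](=O)O)=[CH2:1]`. There C7 is attached to N3, which keeps its hydroxyl group. C1 has become a terminal methylene carbon.

B: Then name the bonds.

A: C7-N3 forms. C1-C7 breaks. C1-C9 rises to a double bond. C9-N3 drops to a single bond. The reacting atoms C1, C9, N3 and C7 form a ring of four atoms at the transition state.

B: What would one expect from the structures alone?

A: A forecaster reasoned that the carboxyl carbon has to bridge both ends of a short frame of three atoms. It reasoned that the migrating carbon has nothing suitably oriented to support a partly broken bond. The barrier was therefore expected to be very high.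

B: What about the sequence of the two bonds at C7?

A: The forecaster pictured a polarised transition state, with C7 expected to be partly detached from C1 and only weakly engaged with N3. It expected the bond to C1 to change before the bond to N3. The transition state was expected to be central.

B: Any stop along the way?

A: The forecaster thought that no ion pair or radical pair would be stabilised enough without a surrounding medium to give a shelf. The path should then run in one stage.

B: Now the calculation. Which conventions apply?

A: For the energies, barriers are counted from the minimum at the reactant end of the path; unless something else is named they are given in electronic energy, in the gas phase, at B3LYP-D3(BJ)/def2-SVP. For the bonds, the bond orders are of Wiberg's kind, in the IAO basis.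

B: Take a point on the way up and look at the two bonds at C7.

A: 25% into the stretch of the path in which the bonds change, the electronic energy at B3LYP-D3(BJ)/def2-SVP in the gas phase stands at 44.9 kcal/mol above the minimum at the reactant end of the path; C7-N3 is 1.73 Å long (bond order 0.45), C1-C7 is 1.62 Å long (0.86).

B: Where does the top lie?

A: The transition state lies at 44% of the stretch of the path in which the bonds change. On its position, the blind forecast that the transition state would be central does not hold: judged by how far the bond changes have come, the transition state is late.

B: How high is it?

A: The path's own top corresponds to a barrier of 59.5 kcal/mol in electronic energy above the minimum at the reactant end of the path at B3LYP-D3(BJ)/def2-SVP in the gas phase. The second treatment on the same geometry yields a barrier of 60.9 kcal/mol in electronic energy above the minimum at the reactant end of the path at ωB97M-V/def2-TZVP//B3LYP-D3(BJ)/def2-SVP in the gas phase.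

B: And against the forecast?

A: The blind forecast of 48.0 kcal/mol for the barrier in electronic energy above the minimum at the reactant end of the path at B3LYP-D3(BJ)/def2-SVP in the gas phase came out 11.5 kcal/mol too low.

B: Which of the two bonds at C7 stands where at the top?

A: C7-N3 is further along than C1-C7 at the transition state. Along the stretch, C7-N3 reaches half of its change at 32% of the stretch of the path in which the bonds change, and C1-C7 reaches half of its change at 43% of that stretch.

B: Does that decide the sequence?

A: Concerning the sequence, the blind forecast that C1-C7 would change before C7-N3 along the path has the numbers leaning against it: they put C7-N3 ahead, though not by enough on every measure for a firm call.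

B: Now go past the top and look at the same two bonds once more.

A: 75% into the stretch of the path in which the bonds change, the electronic energy at B3LYP-D3(BJ)/def2-SVP in the gas phase stands at 20.6 kcal/mol above the minimum at the reactant end of the path; C7-N3 is 1.42 Å long (bond order 0.97), C1-C7 is 2.68 Å long (0.01).

B: What of the shape of the whole path?

A: As to that, the blind forecast that the path would run in one stage holds: along the path the bonds change in one stage.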